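Here is the step, `C[C:7](=O)[O:6]/[C:9](C)=[CH:8]\[C:4](c1ccncc1)=[O:1]>>C[C:7](=O)[O:1]/[C:4](c1ccncc1)=[CH:8]\[C:9](C)=[O:6]`, and it asks you for one bond to make, O1-C7, and one to break, O6-C7. The step drawn here, read from left to right, is a 1,5-shift of an acyl group between the two oxygens of an enol ester of a 1,3-dicarbonyl compound.

What do you have on the left? Take the acyl group: C7 is its carbonyl carbon, it bears a methyl group and a doubly bonded oxygen, and its third bond runs to O6. That makes it an acetyl group. O6 in turn is joined to C9, which carries a methyl group of its own and is double-bonded to C8. C8 bears one hydrogen and links on to C4. And C4? It is a ketone carbon: it holds O1 by a double bond and carries a pyridine ring, attached through the ring carbon para to the ring nitrogen. The chain O1, C4, C8, C9, O6 has an oxygen at each end, and C7 is bonded to O6 alone.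

What has to happen along that chain? Four of its bonds change in the same step: O1-C4 drops to a single bond, C4-C8 rises to a double bond, C8-C9 drops to a single bond, and C9-O6 rises to a double bond. The pyridine ring and the two methyl groups keep their bonds.

What is new in the product, `C[C:9](=[O:6])/[CH:8]=[C:4](\[O:1][C:7](C)=O)c1ccncc1`? O1 now bears the acetyl group, C4 carries O1 by a single bond beside its pyridine ring, and C9 is a ketone carbon with O6 as its carbonyl oxygen.

Geometries from B3LYP-D3(BJ)/def2-SVP; on them electronic energies in the gas phase, barriers from the reactant at its lowest located minimum. At M06-2X/def2-TZVP this step's barrier is 16.0 kcal/mol, at ωB97M-V/def2-TZVP 13.9 kcal/mol: a move by -2.1 kcal/mol. Its class, 160 steps computed alike, has a median of -2.1 kcal/mol for that change, with eight of ten from -2.6 kcal/mol to -1.7 kcal/mol: this step lies inside that span. Add the class's median to a barrier at M06-2X/def2-TZVP: in eight of ten or more of these steps the sum lay within 0.5 kcal/mol of the barrier at ωB97M-V/def2-TZVP; on a next step of the class allow for as much. For this step too the sum came within the allowance: 13.9 kcal/mol, 0.0 kcal/mol from its barrier at ωB97M-V/def2-TZVP.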